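Which groups sit on the reacting atoms? The drawing settles that before any energy is needed: `C/[CH:9]=[CH:8]/[CH:5]=[CH:3]/C.c1coc(C[CH:4]=[O:1])c1>>C[C@H:9]1[CH:8]=[CH:5][C@@H:3](C)[O:1][C@@H:4]1Cc1ccco1`. C3 and C9 end the diene chain, and each bears a methyl group. C5 and C8, next to them, bear only hydrogen. C4 is the aldehyde carbon: it carries one hydrogen, the double bond to O1, and a methylene group that leads on to a furan ring.

As drawn, from left to right, this step is a hetero-Diels-Alder reaction of a diene with a heterodienophile.

What must change? C9-C4 and C3-O1 are new bonds. C8-C5 rises to a double bond. C9-C8 and C5-C3 each drop to a single bond, and C4-O1 drops to a single bond. The product holds a six-membered ring with one oxygen in it.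

What could be foreseen from this alone? The forecaster reasoned that an aldehyde with no activating partner would be a poor dienophile. It thought the diene would be only modestly electron rich. The forecaster judged that the furan-bearing group would offer no electronic activation. It expected a further cost from the terminal methyl groups, which it mistakenly thought would have to turn inward; in the s-cis form of this E,E diene, both point outward. It expected a barrier above that of an activated carbonyl dienophile. For the overall energy, the forecaster reasoned that two pi bonds would be traded for two sigma bonds and that the diene conjugation would be lost. It expected the strong carbonyl pi bond to shrink the gain, but it still expected an exothermic closure.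

Before any height means anything, its terms must be fixed: unless something else is named, barriers are counted from the separated molecules and given in electronic energy, in the gas phase, at ωB97M-V/def2-TZVP//B3LYP-D3(BJ)/def2-SVP. How high is the climb, then? The calculation arrives at a barrier that comes to 22.4 kcal/mol in electronic energy above the separated molecules at ωB97M-V/def2-TZVP//B3LYP-D3(BJ)/def2-SVP in the gas phase. The blind forecast of 28.5 kcal/mol for the barrier in electronic energy above the separated molecules at ωB97M-V/def2-TZVP//B3LYP-D3(BJ)/def2-SVP in the gas phase lies 6.1 kcal/mol over the calculated value.

How much of that figure belongs to the method? With the saddle point and the minima on both sides kept as optimised at B3LYP-D3(BJ)/def2-SVP, the barrier in electronic energy above the separated molecules in the gas phase comes to 17.1 kcal/mol at B3LYP-D3(BJ)/def2-SVP, 21.1 kcal/mol at B3LYP-D3(BJ)/def2-TZVP, 23.2 kcal/mol at M06-2X/def2-TZVP, 24.2 kcal/mol at ωB97X-D/def2-TZVP and 22.4 kcal/mol at ωB97M-V/def2-TZVP. How far does each stand from the geometry's own level? In electronic energy in the gas phase, the change from B3LYP-D3(BJ)/def2-SVP to B3LYP-D3(BJ)/def2-TZVP//B3LYP-D3(BJ)/def2-SVP raises the barrier, counted from the separated molecules, by 4.0 kcal/mol. With a different functional, in electronic energy in the gas phase, the change from B3LYP-D3(BJ)/def2-SVP to M06-2X/def2-TZVP//B3LYP-D3(BJ)/def2-SVP raises the barrier, counted from the separated molecules, by 6.1 kcal/mol. With yet another, in electronic energy in the gas phase, the change from B3LYP-D3(BJ)/def2-SVP to ωB97X-D/def2-TZVP//B3LYP-D3(BJ)/def2-SVP raises the barrier, counted from the separated molecules, by 7.1 kcal/mol.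

And where does the step lead? The path ends with a reaction energy that comes to -24.0 kcal/mol in electronic energy between the minima at the two ends of the path at ωB97M-V/def2-TZVP//B3LYP-D3(BJ)/def2-SVP in the gas phase. The geometry's own level has a reaction energy that comes to -19.9 kcal/mol in electronic energy between the minima at the two ends of the path at B3LYP-D3(BJ)/def2-SVP in the gas phase. The separate molecules show a reaction energy that comes to -28.0 kcal/mol in electronic energy between the separate, relaxed molecules of the two sides at ωB97M-V/def2-TZVP//B3LYP-D3(BJ)/def2-SVP in the gas phase. The blind forecast of -17.0 kcal/mol for the reaction energy in electronic energy between the separate, relaxed molecules of the two sides at ωB97M-V/def2-TZVP//B3LYP-D3(BJ)/def2-SVP in the gas phase lies 11.0 kcal/mol over the calculated value.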